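`CCOC(=O)[N-:6]/[N+:5](C)=[N:2]/C.C[CH:3]=[CH2:1]>>CCOC(=O)[N:6]1[N:5](C)[N:2](C)[CH2:1][C@@H:3]1C`

`COC(=O)C[N-:6]/[N+:5](C)=[N:2]/C.C[CH:3]=[CH2:1]>>COC(=O)C[N:6]1[N:5](C)[N:2](C)[CH2:1][C@@H:3]1C`

As drawn, from left to right, either reaction is a 1,3-dipolar cycloaddition of an azimine to an alkene.

The two reactions differ at a single position, the group on N6: an ethoxycarbonyl group in the ethoxycarbonyl member, a (methoxycarbonyl)methyl group in the (methoxycarbonyl)methyl member. In the ethoxycarbonyl member the carbonyl carbon of the ester is bonded directly to N6; in the (methoxycarbonyl)methyl member a methylene carbon stands between N6 and the carbonyl carbon. The rest of the drawing is common to both. Each azimine is a chain of three nitrogen atoms, N6, N5 and N2, with a formal negative charge on N6, a formal positive charge on the middle atom N5, and a double bond between N5 and N2; N5 and N2 each carry a methyl group. The partner in both reactions is propene, whose double bond joins the methylene end C1 to C3, the carbon bearing a methyl group. Two bonds form: N2-C1 and N6-C3. N2-N5 drops to a single bond, and C1-C3 drops to a single bond. The changed group stands on an end atom of the azimine, an atom that gains a bond. Each product is an uncharged saturated ring of five atoms, three nitrogens and two carbons. Its atoms run N6, N5, N2, C1, C3, and N6 keeps its group.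

Gaps of 1.0 kcal/mol or less are left uncalled; each structure is the one optimised at B3LYP-D3(BJ)/def2-SVP, whatever the level of its energy; a barrier means, for both members, the height above the separated molecules; the barriers are told in electronic energy, in the gas phase.

At B3LYP-D3(BJ)/def2-SVP the barrier is 4.0 kcal/mol for the ethoxycarbonyl member and 19.5 kcal/mol for the (methoxycarbonyl)methyl member; the ethoxycarbonyl member's is the lower by 15.5 kcal/mol.

At ωB97M-V/def2-TZVP one finds a barrier of 11.0 kcal/mol for the ethoxycarbonyl member and of 25.4 kcal/mol for the (methoxycarbonyl)methyl member; the gap is 14.4 kcal/mol, and the lower barrier is the ethoxycarbonyl member's.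

From B3LYP-D3(BJ)/def2-SVP to ωB97M-V/def2-TZVP the ethoxycarbonyl member's barrier moves by +7.0 kcal/mol and the (methoxycarbonyl)methyl member's by +5.9 kcal/mol; the gap, the (methoxycarbonyl)methyl member's barrier less the ethoxycarbonyl member's, goes from +15.5 kcal/mol to +14.4 kcal/mol: a move of 1.1 kcal/mol.

With 189 pairs of 162 reactions of this class counted, a single barrier moves by a median of 7.7 kcal/mol, the gap of a pair by a median of 0.8 kcal/mol, signs left aside; eight of ten gaps keep within 1.4 kcal/mol; among the 117 pairs with a called gap at B3LYP-D3(BJ)/def2-SVP the order is the same at ωB97M-V/def2-TZVP for 91, the other way round for none and too close to call for 26; this pair is among those counted.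

Should a further pair of this class come up, the gap at ωB97M-V/def2-TZVP is estimated as the gap at B3LYP-D3(BJ)/def2-SVP, plus or minus 1.4 kcal/mol in eight cases of ten; against a gap's 0.8 kcal/mol, a barrier's own median move is 7.7 kcal/mol: twice as much or more; none of these numbers says how accurate either level is.

Worked on this pair: a move of 1.1 kcal/mol, within the 1.4 kcal/mol that eight of ten keep; the pair's order holds: the ethoxycarbonyl member has the lower barrier at B3LYP-D3(BJ)/def2-SVP and at ωB97M-V/def2-TZVP.

How often such an estimate holds was counted on some computed cases of the class; for further cases it may hold less often.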